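`C/[N+:1]([CH2-:9])=[CH:6]\C#N.C[C:2]#[C:8]Br`

Every member starts from an ylide in which N1 carries a methyl group and stands between two carbon ends. C9 is a methylene end with a formal negative charge, and C6 bears one hydrogen and the group that varies. The partner is the same in all five: `C[C:2]#[C:8]Br`, whose alkyne carbon C2 bears a methyl group and whose alkyne carbon C8 bears bromine.

Which bonds must form? C6-C2 forms and C9-C8 forms, as in `C/[N+:1]([CH2-:9])=[CH:6]\C#N.C[C:2]#[C:8]Br>>C[N:1]1[CH2:9][C:8](Br)=[C:2](C)[C@@H:6]1C#N`. The drawn product `C[C:2]1=[C:8](Br)[CH2:9][N:1](C)[C@H:6]1C#N` holds a five-membered ring of N1, C9, C8, C2 and C6, with a double bond between C2 and C8.

Where does the variation sit? It stands directly on C6, one of the two carbons of the ylide that take up a new bond. Two members carry a saturated group there: the methyl member `[CH2-:9]/[N+:1](C)=[CH:6]/C` and the ethyl member `[CH2-:9]/[N+:1](C)=[CH:6]/CC`. Three carry a multiple bond on the atom joined to C6: the vinyl member `C=C/C=[N+](/[CH2-])C` has a carbon-carbon double bond, the cyano member `[CH2-]/[N+](C)=C/C#N` has a carbon-nitrogen triple bond, and the acetyl member `[CH2-:9]/[N+:1](C)=[CH:6]/[C:5](C)=O` has a carbon-oxygen double bond at C5.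

What order of barriers would the structures alone suggest? The forecaster thought that the occupied frontier orbital of the dipole would govern the attack on a weakly activated alkyne. It reasoned that groups drawing density from C6 or delocalising the ylide charge would stabilise the separated dipole. That stabilisation should be partly lost as C6 becomes tetrahedral, and that loss should raise the barrier. The forecaster expected that the small methyl donor would give the lowest barrier. The ethyl member should sit just above it, and its group should take up a little more room near the forming C6-C2 bond. The vinyl member should lie in the middle through its conjugation with the ylide. The cyano member should come next, and its strong withdrawal should stabilise the ylide considerably. The forecaster expected that the acetyl member would be the hardest to bring to the transition state, with the strongest stabilisation of the dipole and the greatest room taken up at C6.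

How high are the barriers in the calculation? Unless something else is named, an energy here is an electronic energy at ωB97M-V/def2-TZVP on geometries from B3LYP-D3(BJ)/def2-SVP in the gas phase, and a barrier is counted from the separated molecules. For the sequence of all five: the blind forecast that the barriers would rise in the order the methyl member, the ethyl member, the vinyl member, the cyano member and the acetyl member holds as far as the calculation tells them apart: in rising order of the barrier in electronic energy above the separated molecules at ωB97M-V/def2-TZVP//B3LYP-D3(BJ)/def2-SVP in the gas phase: the ethyl member, -1.4 kcal/mol, and the methyl member, -1.0 kcal/mol, about the same; the vinyl member, 0.2 kcal/mol; the cyano member, 2.4 kcal/mol; the acetyl member, 4.7 kcal/mol. The spread comes to a range of 6.1 kcal/mol between the lowest and the highest value of the barrier in electronic energy above the separated molecules at ωB97M-V/def2-TZVP//B3LYP-D3(BJ)/def2-SVP in the gas phase in the series.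

Now the reaction energies of the five members. In rising order of the reaction energy in electronic energy between the separate, relaxed molecules of the two sides at ωB97M-V/def2-TZVP//B3LYP-D3(BJ)/def2-SVP in the gas phase: the ethyl member, -99.8 kcal/mol; the methyl member, -98.6 kcal/mol; the vinyl member, -90.3 kcal/mol; the cyano member, -83.6 kcal/mol; the acetyl member, -81.9 kcal/mol. Does the reaction energy go along with the barrier here?

Among the five members, in every pair that differs in both, the lower barrier in electronic energy above the separated molecules at ωB97M-V/def2-TZVP//B3LYP-D3(BJ)/def2-SVP in the gas phase goes with the lower reaction energy between the separate, relaxed molecules of the two sides.

Next comes the geometry of the transition state. In rising order of the length of C6-C2 at the transition state: the cyano member, 2.62 Å; the acetyl member, 2.66 Å; the vinyl member, 2.77 Å, and the ethyl member, 2.80 Å, and the methyl member, 2.80 Å, about the same. In rising order of the length of C9-C8 at the transition state: the acetyl member, 2.31 Å; the cyano member, 2.39 Å; the vinyl member, 2.46 Å; the ethyl member, 2.66 Å, and the methyl member, 2.66 Å, about the same. Does the C9-C8 distance go along with the barrier here?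

Among the five members, in every pair that differs in both, the lower barrier in electronic energy above the separated molecules at ωB97M-V/def2-TZVP//B3LYP-D3(BJ)/def2-SVP in the gas phase goes with the longer C9-C8 distance at the transition state.

Now the charge on C9. The bond orders are of Wiberg's kind, in the IAO basis and the charges are IAO charges, at B3LYP-D3(BJ)/def2-SVP. The calculation places a charge of -0.33 e on C9 at the transition state of the methyl member and a charge of -0.33 e on C9 at the transition state of the ethyl member. Beside them stand a charge of -0.27 e on C9 at the transition state of the vinyl member, a charge of -0.22 e on C9 at the transition state of the cyano member and a charge of -0.20 e on C9 at the transition state of the acetyl member. Does the charge on C9 go along with the barrier here?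

Among the five members, in every pair that differs in both, the lower barrier in electronic energy above the separated molecules at ωB97M-V/def2-TZVP//B3LYP-D3(BJ)/def2-SVP in the gas phase goes with the more negative charge on C9 at the transition state; in one further pair the barrier differs though that charge does not.

Next comes the progress of the two forming bonds. On average the two forming bonds stand at 11% of their change in bond order at the transition state of the methyl member, and on average the two forming bonds stand at 11% of their change in bond order at the transition state of the ethyl member. On average the two forming bonds stand at 15% of their change in bond order at the transition state of the vinyl member, on average the two forming bonds stand at 19% of their change in bond order at the transition state of the cyano member, and on average the two forming bonds stand at 21% of their change in bond order at the transition state of the acetyl member. The transition state is early in all five members.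

How evenly do the two forming bonds change? In rising order of the synchronicity at the transition state: the vinyl member, 0.77, and the acetyl member, 0.78, about the same; the cyano member, 0.85, and the ethyl member, 0.90, and the methyl member, 0.90, about the same. C9-C8 and C6-C2 are about equally far along at the transition state of the methyl member, and C9-C8 and C6-C2 are about equally far along at the transition state of the ethyl member.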